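`[Pd+:3]<-1<-2(<-[CH2:6]=[CH2:1]1)([c:4]1cc3[nH]cc(c(c3cc1)=O)C(N/N=C/c1ccc(cc1)C)=O)<-[P:2](C)(C)c1ccccc1[P:5]2(C)C`

A: Next to Pd3 sit the aryl carbon C4, the alkene carbons C1 and C6, and the phosphorus atoms P2 and P5, as the step shows: `[Pd+:3]<-1<-2(<-[CH2:6]=[CH2:1]1)([c:4]1cc3[nH]cc(c(c3cc1)=O)C(N/N=C/c1ccc(cc1)C)=O)<-[P:2](C)(C)c1ccccc1[P:5]2(C)C>>[Pd+:3]<-12<-3(<-[P:2](C)(c4ccccc4[P:5]1(C)C)C)<-[c:4]1(cc4c(c[cH]13)c(c(C(=O)N/N=C/c1ccc(C)cc1)c[nH]4)=O)[CH2:1][CH2:6]2`

B: A neural network potential named OrbMol v2 produced the energies and geometries.

A: C1 and C6 form an ethene unit, with two hydrogens on each carbon. C4 lies in the benzene ring of a quinolone. The other ring of that quinolone holds a nitrogen with its hydrogen and a ketone. From that ring a side chain runs through an amide and a hydrazone to a methylphenyl group. What is the chelate on the metal?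

B: The ligands of Pd3 at the start include bis(dimethylphosphino)benzene. With Pd3, the atoms P2 and P5 and the two benzene carbons between them form a five-membered ring.

A: What kind of step is this?

B: The drawing shows an insertion of an alkene into a bond between cationic palladium and an aryl carbon.

A: Which bonds take part?

B: As drawn, C4-C1 forms, Pd3-C1 breaks and Pd3-C4 loosens. In the end drawing, a chain runs from Pd3 through C6 and C1 to C4.

A: What stands across the metal from what?

B: At the start C4 stands across Pd3 from P5, at the end C6 from P2; rearranged forms were not computed.

A: Does the alkene have to turn before it reacts?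

B: The alkene starts near the plane of the other ligands, so no turn from an upright form is in the barrier.

A: What is the total charge, and is a counterion present?

B: The system is a cation with one charge, computed without a counterion.

A: What holds the moved ring after the step?

B: At the end the ring that moved is held side-on by Pd3, through C4 and a neighbouring carbon, drawn as two arrows.

A: How does the new carbon-carbon bond develop?

B: Before the step C4-C1 is 2.76 Å, at the saddle point 2.03 Å, after the step 1.52 Å.

A: And the bonds from the metal to carbon?

B: Before the step Pd3-C4 is 2.06 Å, at the transition state 2.15 Å. Pd3-C1 reads 2.30 Å in the transition structure, against 2.34 Å before the step and 2.78 Å after the step. At the saddle point Pd3-C6 is 2.10 Å, after the step 2.07 Å.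

A: What happens to the alkene bond?

B: C6-C1 runs from 1.36 Å before the step to 1.43 Å at the transition state and to 1.53 Å after the step.

A: And the bonds from the metal to phosphorus?

B: Before the step Pd3-P5 is 2.34 Å, at the saddle point 2.27 Å, after the step 2.22 Å. Pd3-P2 runs from 2.26 Å through 2.31 Å in the transition structure to 2.36 Å.

A: Does the angle at the metal move as the carbons meet?

B: Before the step the angle C4-Pd3-C6 is 106°, at the transition state 91°.

A: What level stands behind the energies?

B: OrbMol v2 was fitted to ωB97M-V/def2-TZVPD; a small network taught at this level on like steps corrected its electronic energies.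

A: How tall is the barrier, then?

B: Barriers count from the starting minimum, in gas-phase electronic energy, unless noted. The path crosses a saddle point 11.3 kcal/mol above the start in electronic energy, and the step carries a free energy barrier of 12.0 kcal/mol at 298 K and one atmosphere (low modes treated after Grimme).

A: Does that cover every starting conformer?

B: A single starting conformer stands behind the barrier.

A: Where does the step end up?

B: The end lies 19.6 kcal/mol below the start in electronic energy, and the free energy of the step at 298 K comes to -17.3 kcal/mol. The thermal terms were taken from the potential without the correction.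

A: What does the way back cost?

B: The path carries 30.9 kcal/mol in electronic energy for the reverse step.

A: What about the neighbouring steps of the cycle?

B: The remaining steps of the cycle were left out.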